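`C[C:1](=[CH2:9])[CH-:3][N+:8](Cc1ccccc1)=[CH2:4]`

A methyl group sits on C1 and a benzyl group on N8 in the reaction `C[C:1](=[CH2:9])[CH-:3][N+:8](Cc1ccccc1)=[CH2:4]>>C[C:1]1=[CH:3][N:8](Cc2ccccc2)[CH2:4][CH2:9]1`. The step drawn here, read from left to right, is a 1,5-electrocyclisation of a C-vinyl azomethine ylide. The other reacting atoms carry hydrogen alone: C9 and C4 are methylene ends with two hydrogens each, and C3 bears a single hydrogen. The reactant `[CH2:9]=[C:1](C)[CH-:3][N+:8](=[CH2:4])Cc1ccccc1` is an open chain of five heavy atoms, running C9, C1, C3, N8, C4. Its two drawn double bonds are C1-C9 and N8-C4, one on each side of C3. C3 carries the formal negative charge and a lone pair, and N8 carries the formal positive charge, so the two charges stand on neighbouring atoms and the molecule is neutral overall. C3 thus lies between the two substituted atoms: C1 with its methyl group on one side, N8 with its benzyl group on the other. The phenyl ring of the benzyl group is joined to N8 through a methylene carbon and stays outside the chain of reacting atoms.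

The two chain ends, C9 and C4, become bonded to each other, so a ring closes. One bond forms as drawn, C4-C9, and none breaks. The remaining changes are shifts within the chain. N8-C4 drops to a single bond. C1-C9 drops to a single bond. C3-C1 rises to a double bond. The product `C[C:1]1=[CH:3][N:8](Cc2ccccc2)[CH2:4][CH2:9]1` is a five-membered ring of one nitrogen and four carbons, and it bears no formal charge. Its nitrogen, N8, has three single bonds, to the benzyl group, C3 and C4, and it holds a lone pair. The ring double bond joins C1, which keeps its methyl group, to C3, which keeps its hydrogen and stays bonded to N8. C4 and C9 end as adjacent methylene groups of the ring, each still with its two hydrogens. In the ring, the methyl-bearing C1 and the benzyl-bearing N8 remain separated by C3.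

A bond's progress is the share made of its change in Wiberg bond order from end to end of the path; the energies, electronic, in the gas phase, at B3LYP-D3(BJ)/def2-SVP, count from the minimum at the reactant end of the path. This step's barrier is 9.9 kcal/mol and its reaction energy -38.5 kcal/mol. The saddle point has C4-C9 at 2.46 Å (bond order 0.43). There the forming bond has come 32% of its way; in its class, 104 steps computed alike, the median is 31% and eight of ten lie between 30% and 33%: this step lies at the upper edge of that span, within a point of its end. Halved at the median of their reaction energies, -41.0 kcal/mol, these steps show a median of 31% at the saddle points of the more downhill half and of 32% in the other half: within a point of each other: in this class the two halves do not part; this step is of the less downhill half. Its class beside two others computed alike, in the order of their median reaction energies; each gives that median and the median of how far the bonds have come at the saddle points: this step's class, 104 steps: -41.0 kcal/mol, 31%; a transfer of two hydrogens from formic acid to an imine, drawn as one step, 109 steps: -19.2 kcal/mol, 49%; a cheletropic loss of carbon monoxide from a cyclic ketone to a diene, 389 steps: +28.9 kcal/mol, 58%. A next step of this step's class has 2 points to allow for around the class's median: eight of ten or more of its steps keep within that.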